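`CN(C)C1C[N:8]([CH2:2][NH2:3])C1`

I start with the drawing. The reactant holds a four-membered ring, and a dimethylamino group stands on the ring carbon that is not bonded to the ring nitrogen. That nitrogen is N8. On it stands C2, a carbon with two hydrogens, one of them H2, and an amino group whose nitrogen is N3.

I write the step out: `CN(C)C1C[N:8]([CH2:2][NH2:3])C1>>[NH2+:3]=[CH-:2].CN(C)C1C[NH:8]C1`

Now I read the changes. The N8-H2 bond forms. C2-H2 breaks, and C2-N8 breaks as well. C2-N3 rises to a double bond. The small fragment carries a positive charge on N3 and a negative charge on C2, and the ring stays intact in the other product, now with a hydrogen on N8.

I fix the shape next. At the saddle point, C2, H2 and N8 form a three-membered ring, and C2-N3 lies outside it. That saddle point and the minima on both sides were optimised at B3LYP-D3(BJ)/def2-SVP. Each other level is a single point on those geometries.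

Two questions are open. How far does the barrier of this step shift from level to level? And what is its height at each one?

I need the convention before any energy: energies are given in electronic energy at B3LYP-D3(BJ)/def2-SVP in the gas phase, unless something else is named, and a barrier is counted from the minimum at the reactant end of the path.

I take the shifts one level at a time, beginning with the level on the same basis set. There, in electronic energy in the gas phase, the change from B3LYP-D3(BJ)/def2-SVP to B3LYP/def2-SVP//B3LYP-D3(BJ)/def2-SVP raises the barrier, counted from the minimum at the reactant end of the path, by 1.3 kcal/mol. I move to the next functional: in electronic energy in the gas phase, the change from B3LYP-D3(BJ)/def2-SVP to M06-2X/def2-TZVP//B3LYP-D3(BJ)/def2-SVP raises the barrier, counted from the minimum at the reactant end of the path, by 7.8 kcal/mol. I finish with the remaining functional: in electronic energy in the gas phase, the change from B3LYP-D3(BJ)/def2-SVP to ωB97M-V/def2-TZVP//B3LYP-D3(BJ)/def2-SVP raises the barrier, counted from the minimum at the reactant end of the path, by 6.3 kcal/mol.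

Now I write down the heights in the same order, starting from the geometry's own level. On the geometries optimised at B3LYP-D3(BJ)/def2-SVP, the saddle point's and those of the minima on both sides, the barrier in electronic energy above the minimum at the reactant end of the path in the gas phase comes to 67.3 kcal/mol at B3LYP-D3(BJ)/def2-SVP, 68.6 kcal/mol at B3LYP/def2-SVP, 75.0 kcal/mol at M06-2X/def2-TZVP and 73.6 kcal/mol at ωB97M-V/def2-TZVP.

One question remains. What separates the two ends of the path? I begin again with the geometry's own level, which gives a 50.3 kcal/mol reaction energy in electronic energy between the minima at the two ends of the path at B3LYP-D3(BJ)/def2-SVP in the gas phase. I set down a 50.7 kcal/mol reaction energy in electronic energy between the minima at the two ends of the path at B3LYP/def2-SVP//B3LYP-D3(BJ)/def2-SVP in the gas phase beside it. The third entry is a 51.0 kcal/mol reaction energy in electronic energy between the minima at the two ends of the path at M06-2X/def2-TZVP//B3LYP-D3(BJ)/def2-SVP in the gas phase. I close with a 49.0 kcal/mol reaction energy in electronic energy between the minima at the two ends of the path at ωB97M-V/def2-TZVP//B3LYP-D3(BJ)/def2-SVP in the gas phase.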